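The forecaster could see the two structures and the list of bonds that change, and it could see no number of the calculation. The step as drawn is `C=[CH:9][CH2:5]/[C:7](C)=[N:6]/N>>C=[CH:9][N:6](N)[C:7](C)=[CH2:5]`. On the left, C5 is a methylene carbon bonded to C7 and to the vinyl carbon C9, and C7 carries a methyl group and a double bond to N6, which bears an amino nitrogen. On the right, C9 is bonded to N6, and C5 is a terminal methylene carbon doubly bonded to C7, while N6 bears the vinyl group, the amino nitrogen and C7. C9-N6 forms and C5-C9 breaks; C5-C7 rises to a double bond and C7-N6 drops to a single bond. At the transition state the reacting atoms C5, C7, N6 and C9 form a ring of four atoms.

The forecaster reasoned that this was a shift of a vinyl group across the three-atom unit C5, C7, N6, with C9 bridging the two ends. The forecaster judged that a shift of this kind would be intrinsically costly. It reasoned that the passage would have poor orbital overlap. It expected the four-membered array to force C9 into a bridging position with both partial bonds long and weak. The vinyl group might lend some density to the bridging carbon, and the nitrogen end might offer some help as well. The forecaster concluded that the barrier should stay above anything open to a six-centred rearrangement, since no such option was available. The forecaster assumed that the two ends of the step would lie at roughly equal energy, and it expected the transition state to sit near the middle of the path. The forecaster expected C9-N6 and C5-C9 to be stretched to similar lengths at that point, and it expected C5-C9 to be a little the longer of the two because it should start from a longer bond.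

The first question is the height of the climb. Unless something else is named, an energy here is an electronic energy at ωB97M-V/def2-TZVP on geometries from B3LYP-D3(BJ)/def2-SVP in the gas phase, and a barrier is counted from the minimum at the reactant end of the path. With the saddle point and the minima on both sides kept as optimised at B3LYP-D3(BJ)/def2-SVP, the barrier in electronic energy above the minimum at the reactant end of the path in the gas phase comes to 68.4 kcal/mol at B3LYP-D3(BJ)/def2-SVP, 70.5 kcal/mol at M06-2X/def2-TZVP and 70.5 kcal/mol at ωB97M-V/def2-TZVP. The blind forecast of 50.0 kcal/mol for the barrier in electronic energy above the minimum at the reactant end of the path at ωB97M-V/def2-TZVP//B3LYP-D3(BJ)/def2-SVP in the gas phase was 20.5 kcal/mol too low.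

Geometry comes next, starting with the new bond to nitrogen. The optimised structure has C9-N6 at 1.54 Å at the transition state. The forecast of 2.02 Å for C9-N6 was 0.48 Å too long. Then the path reaches C9-N6 at 1.39 Å at the product end of the path. The bond that breaks is the next to consider. The path begins with C5-C9 at 1.50 Å at the reactant end of the path. Next comes C5-C9 at 1.84 Å at the transition state. The forecast of 2.10 Å for C5-C9 was 0.26 Å too long.

How far has each bond changed? The bond orders are of Wiberg's kind, in the IAO basis and the charges are IAO charges, at B3LYP-D3(BJ)/def2-SVP. The pair being made and broken carries a C9-N6 bond order of 0.79 at the transition state and a C5-C9 bond order of 0.65. The pair within the three-atom unit carries a C5-C7 bond order of 1.14 and a C7-N6 bond order of 1.56.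

What of the atoms at the ends of these bonds? N6 carries a charge of -0.19 e on N6 at the reactant end of the path, then a charge of 0.04 e on N6 at the transition state. C5 carries a charge of -0.24 e on C5 at the reactant end of the path, then a charge of -0.37 e on C5 at the transition state. C9 carries a charge of -0.10 e on C9 at the reactant end of the path, then a charge of -0.01 e on C9 at the transition state.

As for the sequence, along the path C9-N6 changes before C5-C9. In terms of progress, C9-N6 has covered 70% of the way to its product bond order at the transition state, and C5-C9 has covered 37% of the way to its product bond order. On average the two forming and breaking bonds stand at 54% of their change in bond order. The blind forecast that the transition state would be central holds: the transition state is central.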